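We begin where the forecaster begins: it sees the two structures, the bonds that change, the level, the medium and the question, and it sees no number from the calculation. So let us put on the board what it had. The step goes up like this: `C/[N+:6]([CH2-:8])=[CH:5]/C.C[C:4]#[C:1]c1cccnc1>>C[N:6]1[CH2:8][C:1](c2cccnc2)=[C:4](C)[C@H:5]1C`. The step drawn here, read from left to right, is a 1,3-dipolar cycloaddition of an azomethine ylide to an alkyne. Partner A is `[CH2-:8]/[N+:6](C)=[CH:5]\C`, which bears C5, N6 and C8, and partner B is `C[C:4]#[C:1]c1cccnc1`, which bears C1 and C4.

Let us read the drawing slowly. Partner A carries a methyl group on N6, a methyl group on C5 and a bare methylene end at C8, with a formal plus charge on N6 and a formal minus charge on C8. Partner B carries a pyridine ring on C1 and a methyl group on C4. On the product side C5-C4 forms and C8-C1 forms, so N6, C5, C4, C1 and C8 close a five-membered ring. C5-N6 drops to a single bond, C4-C1 goes from a triple bond to the ring's double bond, and C5 becomes a stereocentre.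

What should a reader of these structures make of that? The forecaster reasoned that partner A would be a strong, high-lying dipole and would push electrons into the triple bond. It judged that C8 would carry the larger share of the nucleophilic character. The forecaster expected C8-C1 to be the shorter of the two forming bonds at the transition state. It reasoned that C5-C4 would be the longer because it joins two carbons that each bear a methyl group. The forecaster argued that a dipole this reactive and a ring closure this exothermic should keep the barrier low, and that the transition state should sit early with both forming bonds still long. It guessed a figure for the barrier and one for each forming bond.

Now we turn to the calculation and take the energies. Here the level is ωB97M-V/def2-TZVP//B3LYP-D3(BJ)/def2-SVP in the gas phase, energies are told in electronic energy and a barrier is measured from the complex of the two partners, save where something else is named. For the whole step we write down a reaction energy of -78.5 kcal/mol at ωB97M-V/def2-TZVP//B3LYP-D3(BJ)/def2-SVP in the gas phase, in electronic energy, between the minima at the two ends of the path. That leaves the height of the pass. To reach the saddle point the two partners need a 7.8 kcal/mol barrier at ωB97M-V/def2-TZVP//B3LYP-D3(BJ)/def2-SVP in the gas phase, in electronic energy, above the complex of the two partners. The blind forecast of 11.0 kcal/mol for the barrier in electronic energy above the complex of the two partners at ωB97M-V/def2-TZVP//B3LYP-D3(BJ)/def2-SVP in the gas phase turned out 3.2 kcal/mol too high.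

Next we sketch the path itself. The path runs in one stage, and its saddle point has a single imaginary frequency of 284i cm-1. Within that mode, C5-C4 makes up 65% of the stretching of the two forming bonds in the imaginary mode, and C8-C1 makes up 35% of the stretching of the two forming bonds in the imaginary mode.

Now the distances, one forming bond at a time. The optimised structure has C5-C4 at 2.36 Å at the transition state. The forecast of 2.42 Å for C5-C4 turned out 0.06 Å too long, which counts as a hit. We go to the other end of partner A and read C8-C1 at 2.59 Å. The forecast of 2.22 Å for C8-C1 turned out 0.37 Å too short. For scale, the board also gets C5-C4 at 1.52 Å at the product end of the path and C8-C1 at 1.51 Å.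

The next column on the board belongs to the electrons. We set two frontier orbitals of the separate partners side by side: the HOMO of partner A at -4.1 eV at B3LYP-D3(BJ)/def2-SVP and the LUMO of partner B at -1.2 eV at B3LYP-D3(BJ)/def2-SVP. Across the two partners, the gap from the HOMO of partner A to the LUMO of partner B at B3LYP-D3(BJ)/def2-SVP, 2.9 eV, is smaller than the gap from the HOMO of partner B to the LUMO of partner A at B3LYP-D3(BJ)/def2-SVP, 6.7 eV. By bond order is meant the Wiberg bond order in the IAO basis, by charge the IAO charge, at B3LYP-D3(BJ)/def2-SVP. Between the partners, partner A has given up 0.20 e of charge at the transition state, and partner B has taken up 0.20 e of charge at the transition state.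

What about the bonds themselves at the saddle point? The forming pair shows C5-C4 with a bond order of 0.25 at the transition state and C8-C1 with a bond order of 0.18. The bonds already present in the partners show C5-N6 with a bond order of 1.29, C4-C1 with a bond order of 2.48 and C8-N6 with a bond order of 1.37. Set against the two ends of the path, C5-C4 stands at 25% of its change in bond order, and C8-C1 stands at 17% of its change in bond order. The two forming bonds have made 21% of their change in bond order on average, with a synchronicity of 0.82 at the transition state. Where on the path does the saddle point sit, then? The blind forecast that the transition state would be early holds: the saddle point is early.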